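Which bonds have to be made and broken in `CC(C)[C:1]1=[CH:5][C:8](=O)[C@@H:3]1C#N>>CC(C)/[C:1]([CH:5]=[C:8]=O)=[CH:3]/C#N`?

As drawn, from left to right, this step is an electrocyclic ring opening of a cyclobutenone to a vinylketene.

C8-C3 breaks, and it is the one bond lost outright. No two atoms that stand apart in the reactant become bonded. Three other bonds change between carbons that stay joined: C8-C5 rises to a double bond, C1-C3 rises to a double bond, and C5-C1 drops to a single bond.

Let us now go through the starting molecule, `CC(C)[C:1]1=[CH:5][C:8](=O)[C@@H:3]1C#N`, slowly. It has a ring of four carbons, which run C1, C5, C8, C3 around the ring. C1 carries the isopropyl group and is doubly bonded to C5, which carries one hydrogen. C8 is the carbonyl carbon: it bears the oxygen and joins C5 to C3. C3 carries one hydrogen and the cyano group, closes the ring to C1, and is the one stereocentre of the molecule. The isopropyl group and the cyano group keep their own bonds as drawn, and the oxygen stays on C8.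

The product, `CC(C)/[C:1]([CH:5]=[C:8]=O)=[CH:3]/C#N`, is an open chain with no ring, and it has two new features. One is the ketene end: C8 bears its oxygen and a double bond to C5, and C5 keeps its hydrogen. The other is the alkene at C3, which now bears its hydrogen, the cyano group and a double bond to C1, and is no longer a stereocentre. C1 bears the isopropyl group and links the two arms. As drawn, the isopropyl group and the cyano group stand trans across that alkene.

Counted from the minimum at the reactant end of the path; in this class one molecule passes through the saddle point; all at B3LYP-D3(BJ)/def2-SVP in the gas phase, the geometries and harmonic frequencies too. The energy that vibrations keep at absolute zero, the zero-point energy, differs between starting point and saddle point: that difference is added. This reaction's barrier: 22.3 kcal/mol in electronic energy, 21.0 kcal/mol with zero-point energy; the correction is -1.3 kcal/mol. 96 reactions counted for the class: a median correction of -1.6 kcal/mol, four in five between -1.8 kcal/mol and -1.4 kcal/mol. Taking 1.6 kcal/mol off the electronic barrier of each of these reactions gave the one with zero-point energy to within 0.2 kcal/mol in at least four cases in five: the margin to keep. Here: 22.3 kcal/mol less 1.6 kcal/mol leaves 20.7 kcal/mol, against 21.0 kcal/mol computed: 0.3 kcal/mol apart, outside the margin.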